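Look at the reaction as drawn, and at what sits on its reacting atoms: `O=C(c1ccc([C:5]#[N+:6][S-:8])cc1)C(F)(F)F.CO[CH:2]=[CH2:1]>>CO[C@@H:2]1[S:8][N:6]=[C:5](c2ccc(C(=O)C(F)(F)F)cc2)[CH2:1]1`. The step drawn here, read from left to right, is a 1,3-dipolar cycloaddition of a nitrile sulfide to an alkene.

What do you see at C5? It carries a benzene ring, and para to C5 on that ring stands a ketone whose carbonyl carbon bears a trifluoromethyl group. From C5 a triple bond runs to N6, which carries the formal positive charge, and N6 is bonded to S8, which carries the formal negative charge. This molecule therefore brings two reacting ends, C5 and S8, with N6 between them.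

Now the partner, methyl vinyl ether. C2 bears a methoxy group and one hydrogen. C1, at the other end of the double bond, is a methylene end with two hydrogens.

Which atom meets which? C5 bonds to C1, so the new bond C5-C1 forms. S8 bonds to C2, so the new bond S8-C2 forms. That makes two bonds that form, and no bond breaks outright. C1-C2 drops to a single bond. And C5-N6? It is drawn triple on the left and double on the right.

What is new in the product? A five-membered ring of C1, C2, S8, N6 and C5, with no formal charges left. C2 now bears the methoxy group, one hydrogen and the sulfur, and it is drawn as a stereocentre. C5 bears the benzene ring and C1, and the ketone stands unchanged.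

Geometries from B3LYP-D3(BJ)/def2-SVP; on them electronic energies in the gas phase, barriers from the separated molecules. At B3LYP-D3(BJ)/def2-SVP this step's barrier is 2.9 kcal/mol, at B3LYP-D3(BJ)/def2-TZVP 5.3 kcal/mol: a move by +2.4 kcal/mol. Among the 453 steps of its class computed alike the median move is +3.0 kcal/mol; between +2.2 kcal/mol and +4.1 kcal/mol lie eight of ten: this step lies inside that span. Add the class's median to a barrier at B3LYP-D3(BJ)/def2-SVP: in eight of ten or more of these steps the sum lay within 1.1 kcal/mol of the barrier at B3LYP-D3(BJ)/def2-TZVP; on a next step of the class allow for as much. For this step the sum is 5.9 kcal/mol and the barrier at B3LYP-D3(BJ)/def2-TZVP 5.3 kcal/mol: 0.6 kcal/mol apart, within the allowance.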